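`CC(C)/[CH:8]=[S+:3]/[O-:1].Fc1cccc([C:6]#[CH:4])c1>>CC(C)[C@H:8]1[S:3][O:1][C:6](c2cccc(F)c2)=[CH:4]1`

`CC(C)/[CH:8]=[S+:3]/[O-:1].CC(C)(C)[C:6]#[CH:4]>>CC(C)[C@H:8]1[S:3][O:1][C:6](C(C)(C)C)=[CH:4]1`

As drawn, from left to right, either reaction is a 1,3-dipolar cycloaddition of a sulfine (a thiocarbonyl oxide) to an alkyne.

The single change: the group on C6 of the alkyne is a 3-fluorophenyl ring in the 3-fluorophenyl member and a tert-butyl group in the tert-butyl member. The rest of the drawing is identical. The sulfine is the same molecule in both reactions: C8 carries one hydrogen and an isopropyl group and is double-bonded to S3. S3 bears the formal positive charge and is singly bonded to O1, which bears the formal negative charge. The alkyne is terminal: C4 keeps its hydrogen, C6 holds the varied group, and C4-C6 is drawn as a triple bond.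

Both reactions make the same changes. C8-C4 forms and O1-C6 forms, joining the two ends of the sulfine's three-atom unit to the two alkyne carbons. C8-S3 drops to a single bond, and C4-C6 is drawn as a double bond in the product. No bond is drawn as breaking.

The varied group sits directly on C6, an atom that gains a bond, namely the one to O1. In the 3-fluorophenyl member, the fluorine stands further off, at the meta position of the ring. Each product is an uncharged five-membered ring running C8, S3, O1, C6, C4, with the varied group on C6 and the isopropyl group on C8, drawn as a stereocentre.

Both kinds of energy rest on the geometries computed at B3LYP-D3(BJ)/def2-SVP, and the harmonic frequencies are computed there too; at 1.0 kcal/mol or less a gap counts as too close to call; for either member a barrier is the height above the separated molecules; every barrier below is computed at B3LYP-D3(BJ)/def2-SVP in the gas phase; to get the zero-point-corrected energy, the harmonic vibrations' zero-point energy is added to the electronic energy.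

In electronic energy one finds a barrier of 9.8 kcal/mol for the 3-fluorophenyl member and of 8.5 kcal/mol for the tert-butyl member; the tert-butyl member's is the lower by 1.3 kcal/mol.

The 3-fluorophenyl member's barrier stands at 10.4 kcal/mol and the tert-butyl member's at 9.5 kcal/mol in the zero-point-corrected energy: the two lie 0.9 kcal/mol apart, too close to call.

Between electronic energy and the zero-point-corrected energy the two barriers move by +0.6 kcal/mol (the 3-fluorophenyl member) and +1.0 kcal/mol (the tert-butyl member); the tert-butyl member's barrier less the 3-fluorophenyl member's makes a gap of -1.3 kcal/mol before the change and of -0.9 kcal/mol after, a move of 0.4 kcal/mol.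

Over 562 counted pairs, made of 457 reactions of this class, the median size of a barrier's move is 1.0 kcal/mol, that of a gap's move 0.1 kcal/mol; 0.3 kcal/mol or less is the move of eight gaps in ten; 276 of the pairs have a gap that is called in electronic energy: in the zero-point-corrected energy the order is kept in 256 of these, turned round in none and too close to call in 20; the count takes in this pair too.

For a further pair of this class, the gap in the zero-point-corrected energy is usually found within 0.3 kcal/mol of the gap in electronic energy; the barriers themselves move at least twice as far: 1.0 kcal/mol in the median against 0.1 kcal/mol; what is counted is what the change of the kind of energy does to a pair's gap, not the error of the harmonic treatment.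

This pair's gap moves by 0.4 kcal/mol, beyond the allowance of 0.3 kcal/mol; and the order that is called in electronic energy cannot be called in the zero-point-corrected energy.

How often such an estimate holds was counted on some computed cases of the class; for further cases it may hold less often.

A basis as small as def2-SVP describes oxidised sulfur poorly. Outside that comparison, on the same geometries, the more reliable ωB97M-V/def2-TZVP gives electronic barriers of 20.8 kcal/mol for the 3-fluorophenyl member and 19.9 kcal/mol for the tert-butyl member.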